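Read from left to right, `C[c:1]1[n:6][cH:9][cH:10][n:7][n:2]1.CC[C:3](C)=[CH2:11]>>CC[C@@:3]1(C)[C@H:10]2[CH:9]=[N:6][C@:1](C)([N:2]=[N:7]2)[CH2:11]1` asks for C1-C11 and C10-C3 to be made and for no bond to be broken outright. As drawn, from left to right, this step is a Diels-Alder reaction of an azine with an alkene.

The azine is `C[c:1]1[n:6][cH:9][cH:10][n:7][n:2]1`, a six-membered ring of three nitrogen atoms and three carbon atoms. Going round the ring from C1, the atoms run N6, C9, C10, N7, N2 and back to C1, with N2 and N7 bonded to each other. C1 is the one ring atom with a substituent other than hydrogen: it bears a methyl group and stands between the ring nitrogens N2 and N6. C9 and C10 each bear one hydrogen, and C10 has N7 and C9 as its ring neighbours. The alkene is `[CH2:11]=[C:3](C)CC`. Its double bond joins C11, a methylene end with two hydrogens, to C3, which bears a methyl group and an ethyl group.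

The new bonds pair these atoms across the two molecules. C1-C11 forms between the methyl-bearing ring carbon and the methylene end of the alkene. C10-C3 forms between a ring carbon that bears hydrogen and the alkene carbon with the methyl and ethyl groups. C1 and C10 stand opposite each other in the ring, so the two alkene carbons span it. The other changes lie in bonds that remain. C11-C3 drops to a single bond. In the ring, C1-N2, N7-C10, C1-N6 and C9-C10 each drop to a single bond, while N2-N7 and N6-C9 each rise to a double bond.

The product is `CC[C@:3]1(C)[CH2:11][C@:1]2(C)[N:6]=[CH:9][C@H:10]1[N:7]=[N:2]2`. C1 carries its methyl group, N2, N6 and C11; C10 carries its hydrogen, N7, C9 and C3; C3 carries the methyl and ethyl groups, C10 and C11. Three bridges of two atoms each link C1 and C10: N2-N7, N6-C9 and C11-C3. The drawn product is therefore bicyclic, with its configuration specified at C1, C3 and C10. No atom is lost from either molecule.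

Counted from the complex of the two partners, the energies are electronic, at B3LYP-D3(BJ)/def2-SVP in the gas phase; how far a bond has come is measured by the share made of its change in Wiberg bond order from end to end of the path. The step has a barrier of 23.4 kcal/mol and a reaction energy of -6.1 kcal/mol. The saddle point in numbers: C1-C11 2.07 Å (bond order 0.44) and C10-C3 2.20 Å (bond order 0.36). The 210 steps of its class, computed alike, have a median of 42% for how far the two forming bonds have come at the saddle point, and eight of ten lie between 39% and 44%; here it is 43% on the mean: this step lies at the upper edge of that span, within a point of its end. Halved at the median of their reaction energies, -7.0 kcal/mol, these steps show a median of 41% at the saddle points of the more downhill half and of 43% in the other half: in this class the bonds have come less far at the saddle points of the more downhill steps; this step is of the less downhill half. Its class beside two others computed alike, in the order of their median reaction energies; each gives that median and the median of how far the bonds have come at the saddle points: a 1,3-dipolar cycloaddition of a nitrone to an alkyne, 223 steps: -43.3 kcal/mol, 31%; a 1,3-dipolar cycloaddition of an azide to an alkene, 434 steps: -21.0 kcal/mol, 35%; this step's class, 210 steps: -7.0 kcal/mol, 42%. Eight of ten or more of the steps of this step's class keep within 3 points of its median; allow for as much on a next step of the class; less far the more downhill that next step is. This step's reaction energy is better taken from ωB97M-V/def2-TZVP, which on the same geometries gives -12.4 kcal/mol. At ωB97M-V/def2-TZVP the median reaction energy for this step's class would be about -13 kcal/mol in place of -7.0 kcal/mol.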